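Notes to self on this one. Start at the reactant end: two molecules, every bond still as drawn on the left.

The step as drawn: `C=CC[N:6]=[N+:4]=[N-:1].C[C:8](CO)=[CH2:3]>>C=CC[N:6]1[N:4]=[N:1][C@@:8](C)(CO)[CH2:3]1`

The step drawn here, read from left to right, is a 1,3-dipolar cycloaddition of an azide to an alkene.

Go through the azide atom by atom. It is a chain of three nitrogens: N6 carries the three-carbon chain with its terminal double bond, N4 sits in the middle with the formal plus charge, and N1 is the terminal nitrogen with the formal minus charge. Now the alkene. C3 is the methylene end of its double bond, and C8 is the other end, bearing a methyl group and a hydroxymethyl group.

Now the right-hand side. Two bonds form: N6-C3 is a new bond, and N1-C8 is a new bond. Read the pairing carefully: the methylene end C3 is joined to N6, the nitrogen with the chain, and the substituted carbon C8 is joined to the terminal nitrogen N1. The product holds a five-membered ring. Going round it, the atoms are N6, N4, N1, C8 and C3. In the drawing, N6-N4 drops to a single bond and C3-C8 drops to a single bond, while N4-N1 is drawn double on both sides. The double bond in the chain on N6 is drawn the same on both sides, and the methyl and hydroxymethyl groups stay on C8. In the product, C8 holds four different groups: N1, C3, the methyl and the hydroxymethyl.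

Things to track along the path: the distances and bond orders of the two new bonds, and the energy. For the energies, here the level is B3LYP-D3(BJ)/def2-SVP in the gas phase, energies are told in electronic energy and a barrier is measured from the complex of the two partners, save where something else is named. For the bonds, by bond order is meant the Wiberg bond order in the IAO basis.

Look at the pairs N6 with C3 and N1 with C8. The point at 2% of the stretch of the path in which the bonds change has an electronic energy at B3LYP-D3(BJ)/def2-SVP in the gas phase of 10.4 kcal/mol above the complex of the two partners, with 2.53 Å for N6-C3 (bond order 0.06), 2.67 Å for N1-C8 (0.05).

The saddle point comes next. Where does the transition state lie? 42% of the stretch of the path in which the bonds change lies before the transition state.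

How high is the barrier? The calculation gives a barrier that comes to 19.1 kcal/mol above the complex of the two partners, in electronic energy at B3LYP-D3(BJ)/def2-SVP in the gas phase. Beside it stands a barrier that comes to 24.5 kcal/mol above the complex of the two partners, in electronic energy at ωB97M-V/def2-TZVP//B3LYP-D3(BJ)/def2-SVP in the gas phase.

How far have the two forming bonds come at the saddle point? The two forming bonds have made 33% of their change in bond order at the transition state, on average: by that measure (under 40% early, over 60% late) it is early; where it lies on the way, in per cent of the stretch, is another measure. The path runs in one stage.

Now N6 with C3 and N1 with C8 once more, on the other side of the saddle point. The point at 97% of the stretch of the path in which the bonds change has an electronic energy at B3LYP-D3(BJ)/def2-SVP in the gas phase of 14.8 kcal/mol below the complex of the two partners, with 1.58 Å for N6-C3 (bond order 0.91), 1.62 Å for N1-C8 (0.88).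

The point at 97% of that stretch is not the path's end: its energy stands 9.6 kcal/mol above the minimum at the product end of the path. For the whole step, the calculation finds a reaction energy that comes to -24.4 kcal/mol between the minima at the two ends of the path, in electronic energy at B3LYP-D3(BJ)/def2-SVP in the gas phase.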